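`[CH2:7]1[N:6]([CH2:3]CC(=C1)c1cnc2cnn(c2n1)[C@@H](C)c1c(Cl)cc(Cl)cc1)[C:4](=[O:2])[C@@H:5]1NCCC[CH2:1]1`

A dichlorophenyl ring is joined through a carbon bearing a methyl group to a nitrogen of a fused pyrazolopyrazine, and the pyrazine ring of that bicycle holds an alkene carbon of a tetrahydropyridine ring. The ring nitrogen N6 of the tetrahydropyridine is acylated by carbonyl carbon C4, and C4 is bonded in turn to C5 of a piperidine ring. `[CH2:7]1[N:6]([CH2:3]CC(=C1)c1cnc2cnn(c2n1)[C@@H](C)c1c(Cl)cc(Cl)cc1)[C:4](=[O:2])[C@@H:5]1NCCC[CH2:1]1` The moving part is the bond C4-N6. What happens here is a rotation about the bond from carbon to nitrogen of a tertiary amide. Atom C4 bears O2 and C5, while N6 bears the ring methylenes C3 and C7, with C7 the one next to the alkene. A neural network potential named OrbMol v2 yielded both energies and geometries.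

A forecast was made first, from the kind of step, the drawing and a short note on the start, with no number in hand. The forecaster reasoned that the barrier came mostly from breaking the overlap between the nitrogen lone pair and the carbonyl, and that the gas phase offered nothing to favour the polar planar form. The branched carbon C5 with its piperidine ring seemed to strain the planar form already, and the allylic C7 seemed to weaken N6 as a donor, both trimming the barrier slightly. Against that, the forecaster weighed a possible loss of contact between the piperidine amine and the carbonyl at the transition state, though the amine might instead have helped the surroundings of the pyramidal nitrogen. The end states were judged to differ only in which ring methylene sat beside O2 and which beside the C5 group, and the forecaster looked for an energy gap that almost vanished, slightly positive, with the flatter allylic side perhaps fitting better beside the branched group. At the transition state the forecaster pictured N6 turning pyramidal and the axis stretching as it lost its partial double-bond character.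

OrbMol v2 aims to copy ωB97M-V with def2-TZVPD. C7 and C3 trade places: C7 is on the side of O2 at the outset, C3 at the finish. The dihedral angle O2-C4-N6-C7 passes from about 0° through 64° at the top to about 170°. At the top the torsion angle O2-C4-N6-C3 comes to -58°; it is about -165° at the outset and about 0° at the finish. At the top both groups on N6 lean toward O2, one on each face of the carbonyl plane. At the top C4-N6 stands at 1.44 Å; it is 1.36 Å at the outset and 1.37 Å at the finish. For the axis at the transition state the guess, 1.44 Å, equals what was computed. The angle sum at N6 reads about 330° at the top, against 358° at the outset and 359° at the finish. C4-O2 reads 1.20 Å at the top, against 1.22 Å at the outset and 1.22 Å at the finish. The torsion angle N6-C4-C5-C1 reads -168° at the top, against about -85° at the outset and about 165° at the finish, and a turn about C4-C5 comes with the motion. The scale is gas-phase electronic energy, from the starting form. The computation yields a barrier of 13.2 kcal/mol. One starting conformer lies behind the barrier. On the barrier the forecaster offered 15.5 kcal/mol, which is 2.3 kcal/mol too high. Only one of the two ways over the top was followed. The second minimum sits 1.5 kcal/mol above the first, which leaves a return barrier of 11.7 kcal/mol. For end minus start the forecast stood at 0.3 kcal/mol, 1.2 kcal/mol too low.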